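How high is the barrier of the step `COC(=O)C[n:7]1[n:2][n:9][c:3](C)[n:1]1>>COC(=O)C[N-:7][N+:1]#[C:3]C.[N:2]#[N:9]`, and what does its transition state look like?

The forecaster's first thought on seeing the structures was that the five-membered ring should fall apart into dinitrogen and a linear fragment. As drawn, from left to right, this step is a loss of dinitrogen from a 2,5-disubstituted tetrazole to a nitrile imine.

As drawn, the ring holds one carbon, C3, and four nitrogens, N1, N2, N7 and N9. C3 bears the methyl group, and N7 bears a methylene that carries the ester group. C3-N9 and N7-N2 are the two bonds that break. N2 and N9 leave as dinitrogen. In the product N7, N1 and C3 remain joined in a chain, with a formal negative charge on N7, a formal positive charge on N1 and a triple bond drawn between N1 and C3.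

The forecaster reasoned that the release of so stable a molecule as dinitrogen should drive the step. It argued that the ring would have to be disrupted and that two reasonably strong single bonds would have to go. The forecaster judged that these two costs should set the height of the barrier. The methyl group on C3 was expected to lend that carbon slight stabilisation. The ester group was thought to be insulated from the ring by the methylene, and it should lower the barrier a little by induction at N7.

For the transition state the forecaster expected C3-N9 to be the bond that had gone further. It reasoned that carbon-nitrogen bonds in this ring should stretch readily, and that C3 should let go of N9 as it gained triple-bond character to N1. N7-N2 was expected to trail, since N7 would have to develop its negative charge while releasing N2. The forecaster pictured C3-N9 as the longer of the two at the saddle point, with N7-N2 somewhat shorter. The forecaster reasoned that the ring would have to be substantially disrupted before dinitrogen could leave, and that both bonds would still be far from broken. It concluded that the transition state should sit midway along the path.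

Now the energies. What follows is free energy (low modes after Grimme, 1 atm) at ωB97M-V/def2-TZVP on geometries from B3LYP-D3(BJ)/def2-SVP in the gas phase wherever nothing else is named, with each barrier counted from the minimum at the reactant end of the path. The path runs in one stage, and the saddle point on it has a single imaginary frequency of 440i cm-1. The step as drawn carries a 15.4 kcal/mol reaction energy in free energy (low modes after Grimme, 1 atm) between the minima at the two ends of the path at ωB97M-V/def2-TZVP//B3LYP-D3(BJ)/def2-SVP in the gas phase. The climb to the saddle point comes out as a 44.2 kcal/mol barrier in free energy (low modes after Grimme, 1 atm) above the minimum at the reactant end of the path at ωB97M-V/def2-TZVP//B3LYP-D3(BJ)/def2-SVP in the gas phase. The blind forecast of 38.0 kcal/mol for the barrier in free energy (low modes after Grimme, 1 atm) above the minimum at the reactant end of the path at ωB97M-V/def2-TZVP//B3LYP-D3(BJ)/def2-SVP in the gas phase was 6.2 kcal/mol too low.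

Next come the two breaking bonds. The optimised structures have C3-N9 measuring 1.36 Å at the reactant end of the path and C3-N9 measuring 1.83 Å at the transition state. The forecast of 2.05 Å for C3-N9 was 0.22 Å too long. The other breaking bond appears in the calculation with N7-N2 measuring 1.33 Å at the reactant end of the path and N7-N2 measuring 2.14 Å at the transition state. The forecast of 1.92 Å for N7-N2 was 0.22 Å too short. Of the stretching of the two breaking bonds in the imaginary mode, C3-N9 makes up 81%.

The bonding itself remains. Charges are IAO charges and bond orders are Wiberg bond orders in the IAO basis, at B3LYP-D3(BJ)/def2-SVP. The saddle point has a C3-N9 bond order of 0.50 at the transition state and an N7-N2 bond order of 0.34. Two of the bonds that stay show a C3-N1 bond order of 1.96 and an N2-N9 bond order of 2.52. C3-N9 has made 63% of its change in bond order, and N7-N2 has made 74% of its change in bond order. The forecast that C3-N9 would be the longer bond and would have gone further does not hold: N7-N2 is ahead on both counts. The two breaking bonds have made 68% of their change in bond order on average. The blind forecast that the transition state would be central does not hold: the transition state is late.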